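The bonds to make and break in `COC(OC)[N+:3]([B-:4](F)(F)[CH2:2][CH:5]=[CH2:9])=[CH2:1]>>COC(OC)[N:3]([B:4](F)F)[CH2:1][CH2:9][CH:5]=[CH2:2]` are C9-C1, the new one, and C2-B4, the one that is lost. As drawn, from left to right, this step is a transfer of the allyl group from boron to the imine carbon within the adduct of an allylborane with an imine, over a ring of six, giving an aminoborane.

The left side is one molecule, a neutral adduct with a formal plus charge on the nitrogen N3 and a formal minus charge on the boron B4. C1, the imine carbon, is a methylene end, and N3-C1 is drawn double. The allyl group hangs from B4 through its methylene carbon C2. C5 is its middle carbon, bearing one hydrogen, and C9 is its terminal methylene, drawn double to C5. Beyond these atoms, B4 bears two fluorines and N3 bears a dimethoxymethyl group.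

The right side is again one molecule, a neutral aminoborane with no formal charges. N3-C1 drops to a single bond. C9-C5 drops to a single bond, and C5-C2 rises to a double bond. The three allyl carbons are now attached through the opposite end, and N3 carries a four-carbon chain that runs C1, C9, C5, C2 and ends in a methylene carbon with the double bond beside it. B4 has three bonds in the product.

A single level serves throughout, B3LYP-D3(BJ)/def2-SVP in the gas phase, for geometries and harmonic frequencies too; the class is one in which one molecule becomes another; both reaction energies are differences between the reactant and the product, each at its lowest located minimum, product side less reactant side; the free energies refer to 298.15 K and to ideal gases at 1 atm each; by the entropy term is meant minus the temperature times the step's change of entropy: plus where entropy falls, minus where it rises. For this step the calculation gives a reaction energy of -27.6 kcal/mol in electronic energy and of -25.9 kcal/mol in free energy: its correction is +1.7 kcal/mol. Whatever the class, over 17,607 computed steps in which one molecule becomes another, the largest with 26 non-hydrogen atoms, +0.1 kcal/mol is the median correction, and from -1.6 kcal/mol to +3.1 kcal/mol lie four in five; without a class to go by, the rule by the count of molecules gives the estimate: the electronic reaction energy itself, with a margin of 3.0 kcal/mol. The 192 steps counted for this class have their median correction at +1.5 kcal/mol, and four in five of the corrections lie between +0.5 kcal/mol and +2.6 kcal/mol; this step's own correction lies inside that range. On a further step of the class the estimate of the reaction energy in free energy is its electronic reaction energy plus 1.5 kcal/mol, with a margin of 1.1 kcal/mol, which is that range's greatest distance from the median and holds at least four in five of the counted corrections; it is the correction's spread that the margin measures: how accurate the reaction energy is at this level is another matter; a class whose margin is over half of its median (1.1 kcal/mol on 1.5 kcal/mol) settles the correction's sign in four cases of five and leaves its size between +0.5 kcal/mol and +2.6 kcal/mol: the sign carries over, the amount does not. On this step the rule by the count of molecules adds nothing: -27.6 kcal/mol against -25.9 kcal/mol computed, 1.7 kcal/mol apart, inside the count's margin of 3.0 kcal/mol. By the class's rule the estimate is -27.6 kcal/mol plus 1.5 kcal/mol, or -26.1 kcal/mol: a gap of 0.2 kcal/mol to the computed -25.9 kcal/mol, inside that rule's margin of 1.1 kcal/mol; here the class's rule comes nearer.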